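The tert-butyl member: `CC(C)(C)C[C:3]1([Cl:4])[N:6]=[N:9]1>>CC(C)(C)C[C:3][Cl:4].[N:6]#[N:9]`. The trifluoromethoxy member: `FC(F)(F)OC[C:3]1([Cl:4])[N:6]=[N:9]1>>FC(F)(F)OC[C:3][Cl:4].[N:6]#[N:9]`.

Taken from left to right as drawn, the one reaction is a loss of dinitrogen from a diazirine to a carbene and so is the other.

One group is swapped between the two structures: the tert-butyl member has a tert-butyl group where the trifluoromethoxy member has a trifluoromethoxy group. Note to self: read each side as drawn. On the left-hand side of each reaction stands a single molecule, a three-membered ring of C3, N6 and N9, with N6 and N9 joined by a double bond. The ring carbon C3 also carries Cl4 and a methylene carbon. On the right-hand side stand two separate molecules: dinitrogen, made of N6 and N9, and the carbene, in which C3 has two neighbours, Cl4 and that methylene carbon. The bond changes are the same in both members. C3-N6 breaks and C3-N9 breaks, and with them the ring is gone. The right-hand side has a triple bond between N6 and N9, where the left-hand side has the double bond. Now the swapped group. On both sides it sits on the methylene carbon, attached through a quaternary carbon in the tert-butyl member and through an oxygen in the trifluoromethoxy member. So the group is neither on C3 nor next to it: the methylene carbon stands between them. On the right-hand side it belongs to the carbene.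

Neither the kind of energy nor the level changes: each number is an electronic reaction energy at B3LYP-D3(BJ)/def2-SVP; one definition serves both members: right-hand side less left-hand side, taken between the separate, relaxed molecules of the two sides; in the solvent model no structure is relaxed again: reactants and products stand as optimised in the gas phase; two reaction energies within 1.0 kcal/mol of each other are too close to call; otherwise the more negative one is named as the lower.

The tert-butyl member has a reaction energy of 13.7 kcal/mol in the gas phase, the trifluoromethoxy member one of 11.7 kcal/mol; the two differ by 2.0 kcal/mol, with the trifluoromethoxy member the lower.

In a conductor-like polarizable continuum model of toluene the tert-butyl member shows a reaction energy of 12.8 kcal/mol, the trifluoromethoxy member one of 10.5 kcal/mol: the trifluoromethoxy member is lower in reaction energy by 2.3 kcal/mol.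

On paper, the trifluoromethoxy member's reaction forwards and the tert-butyl member's backwards add up to an exchange, whose energy is the trifluoromethoxy member's reaction energy less the tert-butyl member's.

From the gas phase to the conductor-like model of toluene, -0.9 kcal/mol is the shift of the tert-butyl member's reaction energy and -1.2 kcal/mol that of the trifluoromethoxy member's; that takes the difference from -2.0 kcal/mol to -2.3 kcal/mol: a change of 0.3 kcal/mol.

Within the class (75 counted pairs from 57 reactions), a reaction energy shifts by 0.9 kcal/mol in the median, a difference by 0.1 kcal/mol (sizes only); eight in ten differences change by 0.3 kcal/mol at most; ranking is possible in the gas phase for 55 pairs: in the conductor-like model of toluene the ranking comes out the same in 54, opposite in none, too close to call in 1; that count includes this pair.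

For one more pair from the class, take the difference in the conductor-like model of toluene to be its value in the gas phase: within 0.3 kcal/mol of that value eight times out of ten; the ranking is kept in 54 of 55 ranked pairs; for a single reaction energy the median shift is 0.9 kcal/mol, two times the difference's 0.1 kcal/mol or more; what is measured is the change of medium, not the error of the continuum model.

For this pair the rule is off by 0.3 kcal/mol, a miss within the 0.3 kcal/mol that covers eight pairs in ten; the trifluoromethoxy member stays the lower member, in the gas phase and in the conductor-like model of toluene.

How often such an estimate holds was counted on some computed cases of the class; for further cases it may hold less often.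

On the same geometries the more reliable ωB97M-V/def2-TZVP gives gas-phase reaction energies of +6.7 kcal/mol for the tert-butyl member and +5.5 kcal/mol for the trifluoromethoxy member.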